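The ring of atoms in which the bonds change has six members at the saddle point of this step, drawn in full as `C[NH:3][C:9](C)(C)[CH3:6].[CH:5]#[CH:2]>>C[C:9](C)=[CH2:6].C[NH:3][CH:2]=[CH2:5]`. Walk that ring by its labels: N3, C9, C6, H6, C5, C2, and back to N3.

Start on the left of the drawing. In `C[NH:3][C:9](C)(C)[CH3:6]` the nitrogen N3 carries a methyl group, its own hydrogen and the carbon C9. That carbon holds three methyl groups, and one of them, C6, carries the hydrogen H6. The partner, `[CH:5]#[CH:2]`, is the plain two-carbon alkyne, with C2 and C5 at its ends. On the right stand `C=C(C)C` and `C=CNC`.

Reading across the arrow gives the bookkeeping. N3-C2 forms and H6-C5 forms, so two bonds form. C6-H6 breaks and C9-N3 breaks, so two bonds break. C9-C6 rises to a double bond, and C2-C5 drops from a triple to a double bond. The nitrogen ends up on one alkyne carbon, and the hydrogen from the methyl group ends up on the other.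

The drawing tells us which bonds change, but it carries no energy. How high is the climb to this saddle point? What does the dispersion term do to it? And how far apart are the numbers when the structures are taken to other levels?

The saddle point and the minima on both sides were optimised at B3LYP-D3(BJ)/def2-SVP, and each other level here is a single point on those geometries. What follows is electronic energy at B3LYP-D3(BJ)/def2-SVP in the gas phase wherever nothing else is named, with each barrier counted from the separated molecules.

Take the shifts in barrier height ahead of the barriers, beginning with the dispersion term: at B3LYP-D3(BJ)/def2-SVP, in electronic energy, the D3(BJ) dispersion term lowers the barrier, counted from the separated molecules, by 6.0 kcal/mol. Two further levels remain. Going from B3LYP-D3(BJ)/def2-SVP to M06-2X/def2-TZVP//B3LYP-D3(BJ)/def2-SVP, in electronic energy in the gas phase, raises the barrier, counted from the separated molecules, by 13.0 kcal/mol. The remaining level gets the same treatment: going from B3LYP-D3(BJ)/def2-SVP to ωB97M-V/def2-TZVP//B3LYP-D3(BJ)/def2-SVP, in electronic energy in the gas phase, raises the barrier, counted from the separated molecules, by 12.5 kcal/mol.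

Now the barriers themselves, in the same order of levels. The calculation puts the saddle point at a 51.3 kcal/mol barrier in electronic energy above the separated molecules at B3LYP-D3(BJ)/def2-SVP in the gas phase. Next comes a 57.3 kcal/mol barrier in electronic energy above the separated molecules at B3LYP/def2-SVP//B3LYP-D3(BJ)/def2-SVP in the gas phase. The third figure is a 64.3 kcal/mol barrier in electronic energy above the separated molecules at M06-2X/def2-TZVP//B3LYP-D3(BJ)/def2-SVP in the gas phase. The fourth is a 63.8 kcal/mol barrier in electronic energy above the separated molecules at ωB97M-V/def2-TZVP//B3LYP-D3(BJ)/def2-SVP in the gas phase.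

And how far apart do the two sides of the drawing lie? The step has a -27.8 kcal/mol reaction energy in electronic energy between the separate, relaxed molecules of the two sides at B3LYP-D3(BJ)/def2-SVP in the gas phase. Next comes a -30.1 kcal/mol reaction energy in electronic energy between the separate, relaxed molecules of the two sides at B3LYP/def2-SVP//B3LYP-D3(BJ)/def2-SVP in the gas phase. The third figure is a -22.2 kcal/mol reaction energy in electronic energy between the separate, relaxed molecules of the two sides at M06-2X/def2-TZVP//B3LYP-D3(BJ)/def2-SVP in the gas phase. The fourth is a -22.3 kcal/mol reaction energy in electronic energy between the separate, relaxed molecules of the two sides at ωB97M-V/def2-TZVP//B3LYP-D3(BJ)/def2-SVP in the gas phase.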